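Three bonds are at issue between the named atoms of `CS[C:5](=[S:8])[O:4][CH2:2][CH2:6]C#N>>CS[C:5]([SH:8])=[O:4].N#C[CH:6]=[CH2:2]`: H6-S8 has to be made, and H6-C6 and C2-O4 have to be broken. The step drawn here, read from left to right, is a Chugaev elimination.

The reactant, `CS[C:5](=[S:8])[O:4][CH2:2][CH2:6]C#N`, is an open-chain xanthate ester with a cyanoethyl chain on its oxygen. Its central carbon, C5, bears three heteroatoms: S8 by a double bond, O4 by a single bond, and a second sulfur, unlabelled, which carries a methyl group. O4 joins C5 to the methylene carbon C2. C2 is bonded to C6, and C6 bears the cyano group, H6 and one further hydrogen. S8 is terminal, bonded to C5 alone, and it carries no hydrogen in the reactant.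

Six atoms take part in the bond changes: H6, S8, C5, O4, C2 and C6. Traced through the reactant, they run in the sequence S8, C5, O4, C2, C6, H6, and H6-S8 joins the two ends of that sequence. At the saddle point the reacting atoms form a ring of six atoms. The methyl group, its sulfur and the cyano group lie outside the list of changing bonds.

Breaking C2-O4 divides the skeleton, and one molecule gives two. One product is `CS[C:5](=[O:4])[SH:8]`: O4-C5 rises to a double bond, C5-S8 drops to a single bond, and S8 now bears the former H6, while C5 keeps the sulfur with its methyl group. The other product is acrylonitrile, `[CH2:2]=[CH:6]C#N`: C6-C2 rises to a double bond, with C2 now a terminal methylene end and C6 bearing the cyano group and one hydrogen.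

Both barriers count from the reactant at its lowest located minimum, at B3LYP-D3(BJ)/def2-SVP, with geometries and harmonic frequencies of that level, as an ideal gas at 298.15 K and 1 atm; in this class one molecule passes through the saddle point. The Gibbs free energy of activation is the electronic barrier plus the changes in zero-point energy and thermal enthalpy, plus the entropy term, which is minus the temperature times the change in entropy. 39.3 kcal/mol in electronic energy, 34.0 kcal/mol in free energy: a correction of -5.3 kcal/mol. One molecule keeps its translation and nearly all its rotation: the entropy term alone comes to -0.2 kcal/mol. 109 reactions counted for the class: a median correction of -4.8 kcal/mol, four in five between -5.9 kcal/mol and -3.2 kcal/mol; here it lies inside that range. Among these reactions a correction of -4.8 kcal/mol brought the electronic barrier to the one in free energy, within a margin of 1.6 kcal/mol, in at least four cases in five. What the median correction gives here, 34.5 kcal/mol, misses the computed 34.0 kcal/mol by 0.5 kcal/mol: inside the margin.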